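The bond I have to break in `COc1ccc([C:9]2=[CH:7][C:1](=O)[C:8]2(C)C)cc1>>COc1ccc([C:9]([CH:7]=[C:1]=O)=[C:8](C)C)cc1` is C1-C8, and I have no bond to make. That settles the count. Now I read the atoms. C1 carries the carbonyl oxygen. C8 carries two methyl groups. C9 carries the methoxy-substituted benzene ring, and C7 carries one hydrogen. The four-membered ring runs through C1, C7, C9 and C8. With C1-C8 gone, that ring is open.

The other bonds have to adjust. C1-C7 rises to a double bond. C9-C8 rises to a double bond. C7-C9 drops to a single bond. So C1 ends with two double bonds, one to oxygen and one to C7, and C8 keeps both methyl groups at the end of a new alkene.

The step drawn here, read from left to right, is an electrocyclic ring opening of a cyclobutenone to a vinylketene.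

I fix where the structures come from. The saddle point and the minima on both sides were optimised at B3LYP-D3(BJ)/def2-SVP in gas phase. Every other level I use is a single point on those structures. I have three questions. How high is the barrier to this opening? How far does the number shift with another basis set? How far does it shift with another functional, or with both exchanged?

I need my reference before any number. Unless something else is named, an energy here is an electronic energy at B3LYP-D3(BJ)/def2-SVP in the gas phase, and a barrier is counted from the reactant at its lowest located minimum.

I take the basis set first and keep the functional. Set against B3LYP-D3(BJ)/def2-SVP, B3LYP-D3(BJ)/def2-TZVP//B3LYP-D3(BJ)/def2-SVP lowers the barrier, counted from the reactant at its lowest located minimum, by 1.2 kcal/mol, both in electronic energy in the gas phase. Next I keep the basis set of the geometry's level and exchange the functional. Set against B3LYP-D3(BJ)/def2-SVP, PBE0-D3(BJ)/def2-SVP//B3LYP-D3(BJ)/def2-SVP raises the barrier, counted from the reactant at its lowest located minimum, by 2.6 kcal/mol, both in electronic energy in the gas phase. Then I exchange both at once. Set against B3LYP-D3(BJ)/def2-SVP, ωB97M-V/def2-TZVP//B3LYP-D3(BJ)/def2-SVP raises the barrier, counted from the reactant at its lowest located minimum, by 3.1 kcal/mol, both in electronic energy in the gas phase.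

Now I want the barriers themselves, beginning with the level that gave the structures. Keeping the structures of the saddle point and of the minima on both sides as B3LYP-D3(BJ)/def2-SVP gave them, the barrier in electronic energy above the reactant at its lowest located minimum in the gas phase is 28.3 kcal/mol at B3LYP-D3(BJ)/def2-SVP, 27.1 kcal/mol at B3LYP-D3(BJ)/def2-TZVP, 30.9 kcal/mol at PBE0-D3(BJ)/def2-SVP and 31.4 kcal/mol at ωB97M-V/def2-TZVP.

One question remains: where does the open product stand against the closed reactant? I take the levels in the same order. For this ring opening the calculation finds a reaction energy in electronic energy between the separate, relaxed molecules of the two sides at B3LYP-D3(BJ)/def2-SVP in the gas phase that comes to 4.3 kcal/mol. With the other basis set I write down a reaction energy in electronic energy between the separate, relaxed molecules of the two sides at B3LYP-D3(BJ)/def2-TZVP//B3LYP-D3(BJ)/def2-SVP in the gas phase that comes to 2.2 kcal/mol. The next entry in my notes is a reaction energy in electronic energy between the separate, relaxed molecules of the two sides at PBE0-D3(BJ)/def2-SVP//B3LYP-D3(BJ)/def2-SVP in the gas phase that comes to 8.4 kcal/mol. I close the list with a reaction energy in electronic energy between the separate, relaxed molecules of the two sides at ωB97M-V/def2-TZVP//B3LYP-D3(BJ)/def2-SVP in the gas phase that comes to 5.0 kcal/mol.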